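Start with the drawing: `[CH:8]#[N+:3][NH-:2].Fc1cccc(C[C:7]#[CH:4])c1>>Fc1cccc(C[c:7]2[nH:2][n:3][cH:8][cH:4]2)c1`. On the left, C8 carries one hydrogen and a triple bond to N3. N3 bears the formal plus charge, and its neighbour N2 carries one hydrogen and the formal minus charge. In the alkyne, C4 is the terminal carbon with its hydrogen, and C7 carries the methylene group that links the triple bond to a benzene ring with fluorine meta to that link. C8-C4 and N2-C7 form. The product has a ring of five atoms, C7, N2, N3, C8 and C4, with the methylene group still on C7 and the hydrogen still on N2.

As drawn, from left to right, this step is a 1,3-dipolar cycloaddition of a nitrile imine to an alkyne.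

Open points for these notes. How high is the climb to the saddle point of this step? What becomes of that number when zero-point energy, enthalpy and free energy come in, or when the low modes and the standard state are treated another way? What does a change of level do on the same geometries? And where does the step end up?

Convention from here on: the level is ωB97M-V/def2-TZVP//B3LYP-D3(BJ)/def2-SVP in the gas phase, the energies are given in electronic energy and a barrier is counted from the complex of the two partners, unless something else is named. Starting from the bare electronic energy, the calculation has a barrier that comes to 12.2 kcal/mol in electronic energy above the complex of the two partners at ωB97M-V/def2-TZVP//B3LYP-D3(BJ)/def2-SVP in the gas phase. Next rung, zero-point energy: here we get a barrier that comes to 12.5 kcal/mol in electronic energy with zero-point energy above the complex of the two partners at ωB97M-V/def2-TZVP//B3LYP-D3(BJ)/def2-SVP in the gas phase. With enthalpy we have a barrier that comes to 11.5 kcal/mol in enthalpy above the complex of the two partners at ωB97M-V/def2-TZVP//B3LYP-D3(BJ)/def2-SVP in the gas phase.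

Note to self: the activation quantity that comes next is the gap between the saddle point and the state it is counted from that goes into transition state theory for a rate constant. The harmonic treatment gives a barrier that comes to 15.3 kcal/mol in free energy (harmonic, 1 atm) above the complex of the two partners at ωB97M-V/def2-TZVP//B3LYP-D3(BJ)/def2-SVP in the gas phase. As a shift, the barrier, counted from the complex of the two partners, rises by 3.1 kcal/mol when free energy (harmonic, 1 atm) takes the place of electronic energy at B3LYP-D3(BJ)/def2-SVP in the gas phase. Changing the standard state brings a barrier that comes to 15.3 kcal/mol in free energy (harmonic, 1 M) above the complex of the two partners at ωB97M-V/def2-TZVP//B3LYP-D3(BJ)/def2-SVP in the gas phase.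

Now the low modes get their own treatment, and the calculation has a barrier that comes to 14.2 kcal/mol in free energy (low modes after Grimme, 1 atm) above the complex of the two partners at ωB97M-V/def2-TZVP//B3LYP-D3(BJ)/def2-SVP in the gas phase. Changing the standard state once again brings a barrier that comes to 14.2 kcal/mol in free energy (low modes after Grimme, 1 M) above the complex of the two partners at ωB97M-V/def2-TZVP//B3LYP-D3(BJ)/def2-SVP in the gas phase. As a shift, the barrier, counted from the complex of the two partners, rises by 2.0 kcal/mol when free energy (low modes after Grimme, 1 M) takes the place of electronic energy at B3LYP-D3(BJ)/def2-SVP in the gas phase.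

Now keep the geometries and swap the level: the barrier in electronic energy above the complex of the two partners in the gas phase, always with the saddle point and the minima on both sides as optimised at B3LYP-D3(BJ)/def2-SVP, comes to 10.5 kcal/mol at B3LYP-D3(BJ)/def2-SVP, 11.4 kcal/mol at M06-2X/6-31G(d), 9.6 kcal/mol at PBE0-D3(BJ)/def2-SVP and 12.2 kcal/mol at ωB97M-V/def2-TZVP. Taking the shifts one at a time, with B3LYP-D3(BJ)/def2-SVP as the reference, M06-2X/6-31G(d)//B3LYP-D3(BJ)/def2-SVP moves the barrier, counted from the complex of the two partners, by no more than 0.9 kcal/mol, in electronic energy in the gas phase: the two values count as about the same. Likewise, with B3LYP-D3(BJ)/def2-SVP as the reference, PBE0-D3(BJ)/def2-SVP//B3LYP-D3(BJ)/def2-SVP moves the barrier, counted from the complex of the two partners, by no more than 0.9 kcal/mol, in electronic energy in the gas phase: the two values count as about the same.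

Where does the step lead? The step shows a reaction energy of -105.0 kcal/mol in electronic energy between the minima at the two ends of the path at B3LYP-D3(BJ)/def2-SVP in the gas phase. The step has a reaction energy of -107.5 kcal/mol in electronic energy between the minima at the two ends of the path at ωB97M-V/def2-TZVP//B3LYP-D3(BJ)/def2-SVP in the gas phase.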